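How high is the barrier of the step `CC(=O)[C:1](=[CH2:2])[CH2:4][S@@:7](C)=[O:6]>>CC(=O)[C:1]([CH2:2][O:6][S:7]C)=[CH2:4]` at each of four levels of theory?

C2-O6 has to form and C4-S7 has to break. In the reactant, the sulfur S7 carries a methyl group and the oxygen O6, and it is joined through the methylene carbon C4 to C1. C1 also carries the acetyl group and the methylene end C2. On the way to the product, C1-C4 rises to a double bond, C2-C1 drops to a single bond, and S7-O6 drops to a single bond. In the product, O6 links C2 to S7, S7 keeps its methyl group, and the acetyl group stays on C1. The step drawn here, read from left to right, is a [2,3]-sigmatropic rearrangement of an allylic sulfoxide or selenoxide (the Mislow-Evans type).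

At the saddle point, the reacting atoms C2, C1, C4, S7 and O6 form a ring of five atoms. This saddle point and the minima on both sides were optimised at B3LYP-D3(BJ)/def2-SVP, and every other level is a single point on those geometries. What happens to the barrier on going to B3LYP-D3(BJ)/def2-TZVP? What happens on going to M06-2X/def2-TZVP and to ωB97X-D/def2-TZVP? And what is the reaction energy at each of these levels?

The setting, unless another is named: electronic energy, B3LYP-D3(BJ)/def2-SVP, the gas phase, with a barrier measured from the reactant at its lowest located minimum.

The opening shift concerns the basis set alone, and going from B3LYP-D3(BJ)/def2-SVP to B3LYP-D3(BJ)/def2-TZVP//B3LYP-D3(BJ)/def2-SVP, in electronic energy in the gas phase, raises the barrier, counted from the reactant at its lowest located minimum, by 5.2 kcal/mol. In the next case, both functional and basis set differ from the starting level, and going from B3LYP-D3(BJ)/def2-SVP to M06-2X/def2-TZVP//B3LYP-D3(BJ)/def2-SVP, in electronic energy in the gas phase, raises the barrier, counted from the reactant at its lowest located minimum, by 9.8 kcal/mol. In the remaining case, both differ once again, and going from B3LYP-D3(BJ)/def2-SVP to ωB97X-D/def2-TZVP//B3LYP-D3(BJ)/def2-SVP, in electronic energy in the gas phase, raises the barrier, counted from the reactant at its lowest located minimum, by 10.5 kcal/mol.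

As for the barriers themselves, with the saddle point and the minima on both sides kept as optimised at B3LYP-D3(BJ)/def2-SVP, the barrier in electronic energy above the reactant at its lowest located minimum in the gas phase comes to 13.3 kcal/mol at B3LYP-D3(BJ)/def2-SVP, 18.5 kcal/mol at B3LYP-D3(BJ)/def2-TZVP, 23.1 kcal/mol at M06-2X/def2-TZVP and 23.8 kcal/mol at ωB97X-D/def2-TZVP.

Now the reaction energies, in the same order. For the step from the allylic reactant to the product, the calculation opens with a -8.3 kcal/mol reaction energy in electronic energy between the reactant and the product, each at its lowest located minimum at B3LYP-D3(BJ)/def2-SVP in the gas phase. Next to it stands a 2.7 kcal/mol reaction energy in electronic energy between the reactant and the product, each at its lowest located minimum at B3LYP-D3(BJ)/def2-TZVP//B3LYP-D3(BJ)/def2-SVP in the gas phase. The third entry is a -1.4 kcal/mol reaction energy in electronic energy between the reactant and the product, each at its lowest located minimum at M06-2X/def2-TZVP//B3LYP-D3(BJ)/def2-SVP in the gas phase. The series closes with a 1.4 kcal/mol reaction energy in electronic energy between the reactant and the product, each at its lowest located minimum at ωB97X-D/def2-TZVP//B3LYP-D3(BJ)/def2-SVP in the gas phase.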